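Somebody holding only the drawing can see which atoms are joined, which groups sit where and which bonds have to form; the drawing carries no length, no energy and no bond order. The step as drawn is `C/[N+:4]([CH2-:1])=[CH:9]/C.C[C:6]#[C:7]c1ccoc1>>C[N:4]1[CH2:1][C:6](C)=[C:7](c2ccoc2)[C@H:9]1C`. As drawn, from left to right, this step is a 1,3-dipolar cycloaddition of an azomethine ylide to an alkyne. Partner A is `[CH2-:1]/[N+:4](C)=[CH:9]\C`, which bears C1, N4 and C9, and partner B is `C[C:6]#[C:7]c1ccoc1`, which bears C6 and C7.

What can be read off these structures? In partner A, N4 carries a methyl group and stands between the methylene end C1 and C9, which bears a methyl group of its own. N4 has the formal positive charge and C1 the formal negative one. In partner B, C6 carries a methyl group and C7 carries the furan ring. Two bonds form, C1-C6 and C9-C7. The drawn product holds a five-membered ring of N4, C1, C6, C7 and C9. C9-N4 drops to a single bond, and C7-C6 is drawn double in the product.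

From there the forecaster had to reason blind. The forecaster thought that the plain methyl groups on partner A would leave it a very reactive dipole. The forecaster judged the ring closure to be strongly exothermic. An early transition state should come from those two points, with both forming bonds still long. The forecaster reasoned that attack of C1 on C6 would let the charge arriving in partner B spread through the furan ring on C7. The forecaster argued that the methyl group on C9 and the ring on C7 would hold that second pair of carbons apart. C1-C6 was expected to be clearly the shorter contact, with C9-C7 the longer one. The forecaster judged the alkyne to be unactivated. The barrier should reflect that alkyne and the reactive dipole, along with the entropic penalty of organizing two partners.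

What has to be known before any of this can be tested? The first question is how many stages the path has, since a length at a transition state means little until that is settled. The path runs in one stage.

Next come the two contacts at the saddle point. The pair C1 and C6 stands at a C1-C6 distance of 2.36 Å at the transition state. The forecast of 2.25 Å for C1-C6 was 0.11 Å too short, which counts as a hit. The pair C9 and C7 stands at a C9-C7 distance of 2.55 Å. The forecast of 2.50 Å for C9-C7 was 0.05 Å too short, which counts as a hit. Set side by side, C1-C6 at the transition state, 2.36 Å, is shorter than C9-C7, 2.55 Å. For scale, the finished ring has a C1-C6 distance of 1.51 Å at the product end of the path and a C9-C7 distance of 1.52 Å.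

A distance alone leaves open how much bonding is present at the saddle point. That takes another measure. Charges are IAO charges and bond orders are Wiberg bond orders in the IAO basis, at B3LYP-D3(BJ)/def2-SVP. The new contacts carry a bond order of 0.27 for C1-C6 at the transition state and a bond order of 0.18 for C9-C7. The old framework at that point shows a bond order of 2.48 for C7-C6, a bond order of 1.36 for C9-N4 and a bond order of 1.29 for C1-N4. Measured against the whole path, C1-C6 stands at 26% of its change in bond order, and C9-C7 stands at 18% of its change in bond order. On average the two forming bonds stand at 22% of their change in bond order. The blind forecast that the transition state would be early holds: the transition state is early.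

Now the energies, and the sceptic wants their terms fixed in advance. What follows is free energy (harmonic, 1 M) at ωB97M-V/def2-TZVP on geometries from B3LYP-D3(BJ)/def2-SVP in the gas phase, with each barrier counted from the complex of the two partners, wherever nothing else is named.

Which frontier orbitals face each other across the two partners? Partner A offers the HOMO of partner A at -4.1 eV at B3LYP-D3(BJ)/def2-SVP and the LUMO of partner A at 0.2 eV at B3LYP-D3(BJ)/def2-SVP. Partner B offers the HOMO of partner B at -6.1 eV at B3LYP-D3(BJ)/def2-SVP and the LUMO of partner B at -0.3 eV at B3LYP-D3(BJ)/def2-SVP. Pairing them across the partners, the gap from the HOMO of partner B to the LUMO of partner A at B3LYP-D3(BJ)/def2-SVP, 6.2 eV, is larger than the gap from the HOMO of partner A to the LUMO of partner B at B3LYP-D3(BJ)/def2-SVP, 3.8 eV.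

What does it take to bring each partner into shape? The electronic distortion energy of partner A at B3LYP-D3(BJ)/def2-SVP in the gas phase, 7.2 kcal/mol, is smaller than that of partner B, 9.1 kcal/mol. Set against that distortion stands an electronic interaction energy of -15.3 kcal/mol between the two distorted partners at the transition state at B3LYP-D3(BJ)/def2-SVP in the gas phase.

How much lies between the two ends of the path? The calculation gives a -68.9 kcal/mol reaction energy at ωB97M-V/def2-TZVP//B3LYP-D3(BJ)/def2-SVP in the gas phase, in free energy (harmonic, 1 M), between the minima at the two ends of the path.

That leaves the last question, the height of the pass itself. Starting from the complex, the computed path has a barrier of 13.4 kcal/mol at ωB97M-V/def2-TZVP//B3LYP-D3(BJ)/def2-SVP in the gas phase, in free energy (harmonic, 1 M), above the complex of the two partners. The blind forecast of 16.0 kcal/mol for the barrier in free energy (harmonic, 1 M) above the complex of the two partners at ωB97M-V/def2-TZVP//B3LYP-D3(BJ)/def2-SVP in the gas phase was 2.6 kcal/mol too high.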